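`CC(=O)/[C:2](C)=[S+:6]/[O-:4].FC(F)(F)C[C:1]#[CH:7]`

Two bonds have to be made, C2-C1 and O4-C7, and nothing has to be broken outright: `CC(=O)/[C:2](C)=[S+:6]/[O-:4].FC(F)(F)C[C:1]#[CH:7]>>CC(=O)[C@:2]1(C)[S:6][O:4][CH:7]=[C:1]1CC(F)(F)F`. Read the drawing from the left. C2 carries a methyl and an acetyl group and is double-bonded to S6, and S6 carries O4, with a plus charge on sulfur and a minus charge on oxygen. On the other partner, C1 carries the trifluoroethyl group, and C7 carries the hydrogen at the end of the triple bond. With C2 tied to C1 and O4 tied to C7, the atoms C2, S6, O4, C7 and C1 make up a five-membered ring. C2-S6 drops to a single bond, and the triple bond C1-C7 ends as the double bond of the ring.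

The step drawn here, read from left to right, is a 1,3-dipolar cycloaddition of a sulfine (a thiocarbonyl oxide) to an alkyne. This sulfine has two forms, and this step starts from the one with the larger group on carbon across from the oxygen; its barrier and reaction energy count from that form alone.

How high is the barrier of this step? And which number deserves that name, when one saddle point can be quoted in several kinds of energy and from more than one starting point?

Start with the bare count: what follows is electronic energy at ωB97M-V/def2-TZVP on geometries from B3LYP-D3(BJ)/def2-SVP in the gas phase, with each barrier counted from the separated molecules, wherever nothing else is named. On that footing the step has a barrier that comes to 24.4 kcal/mol in electronic energy above the separated molecules at ωB97M-V/def2-TZVP//B3LYP-D3(BJ)/def2-SVP in the gas phase.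

Now take the kinds of energy one at a time. Zero-point energy is the vibrational energy that a molecule keeps even at absolute zero. With it included, the step has a barrier that comes to 25.8 kcal/mol in electronic energy with zero-point energy above the separated molecules at ωB97M-V/def2-TZVP//B3LYP-D3(BJ)/def2-SVP in the gas phase. Next comes a barrier that comes to 25.0 kcal/mol in enthalpy above the separated molecules at ωB97M-V/def2-TZVP//B3LYP-D3(BJ)/def2-SVP in the gas phase. The harmonic treatment brings a barrier that comes to 40.0 kcal/mol in free energy (harmonic, 1 atm) above the separated molecules at ωB97M-V/def2-TZVP//B3LYP-D3(BJ)/def2-SVP in the gas phase. What happens when the low modes get their own treatment? The step then has a barrier that comes to 40.4 kcal/mol in free energy (low modes after Grimme, 1 atm) above the separated molecules at ωB97M-V/def2-TZVP//B3LYP-D3(BJ)/def2-SVP in the gas phase. The standard state is the remaining choice. A switch of standard state brings a barrier that comes to 38.5 kcal/mol in free energy (low modes after Grimme, 1 M) above the separated molecules at ωB97M-V/def2-TZVP//B3LYP-D3(BJ)/def2-SVP in the gas phase. With harmonic modes, the same switch brings a barrier that comes to 38.1 kcal/mol in free energy (harmonic, 1 M) above the separated molecules at ωB97M-V/def2-TZVP//B3LYP-D3(BJ)/def2-SVP in the gas phase.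

So far every figure starts from the separated molecules. The count can start from a second point as well. The step then has a barrier that comes to 31.4 kcal/mol in electronic energy above the complex of the two partners at ωB97M-V/def2-TZVP//B3LYP-D3(BJ)/def2-SVP in the gas phase. The same start brings a barrier that comes to 33.4 kcal/mol in free energy (low modes after Grimme, 1 atm) above the complex of the two partners at ωB97M-V/def2-TZVP//B3LYP-D3(BJ)/def2-SVP in the gas phase.

How far apart do the two zeros lie at the level of the geometries? Counted from the complex of the two partners the barrier in electronic energy at B3LYP-D3(BJ)/def2-SVP in the gas phase is 10.1 kcal/mol higher than counted from the separated molecules. The depth of the complex is no sharp number here: in a double-zeta basis close partners borrow each other's basis functions, and that lowers both the complex and the transition state by a few kcal/mol against the separated molecules.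

Where does the step lead? The step has a reaction energy that comes to -42.2 kcal/mol in electronic energy between the minima at the two ends of the path at ωB97M-V/def2-TZVP//B3LYP-D3(BJ)/def2-SVP in the gas phase. The same step shows a reaction energy that comes to -50.6 kcal/mol in electronic energy between the minima at the two ends of the path at B3LYP-D3(BJ)/def2-SVP in the gas phase.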